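How high is the barrier of this ring-forming step, and how far does that number shift from one calculation to the next?

Begin with the ring in which the bonds change, and read it from the reaction as drawn: `CC[N+:3](=[CH2:4])[O-:9].N#CC[CH:5]=[CH2:8]>>CC[N:3]1[CH2:4][CH2:8][C@@H:5](CC#N)[O:9]1`. At the transition state the reacting atoms N3, C4, C8, C5 and O9 form a ring of five atoms, and the shape is endo. Now take the partners one at a time. In `CC[N+:3](=[CH2:4])[O-:9]` the three atoms O9, N3 and C4 make a chain: N3 bears a formal plus and O9 a formal minus, N3 is joined to C4 by a double bond and to O9 by a single bond, and an ethyl group stands on N3. In `N#CC[CH:5]=[CH2:8]` a double bond joins C5 to C8: C8 is a terminal methylene, and C5 bears a methylene group with the cyano group on it.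

Next, lay the two ends of the chain against the two ends of the double bond. The labels of the product say which end meets which: `CC[N:3]1[CH2:4][CH2:8][C@@H:5](CC#N)[O:9]1` has C4 joined to C8 and O9 joined to C5. So C4-C8 forms and O9-C5 forms, two new bonds in the same step. C4-N3 drops to a single bond, and C8-C5 drops to a single bond. N3 and O9 remain joined in the product as drawn, and the formal charges are gone from it. Read around the product and the ring runs N3, C4, C8, C5, O9 and back to N3, five atoms with oxygen next to nitrogen. No bond of the ethyl group or the cyano group stands among those that change.

What does it cost to reach that transition state? No structure was relaxed in a solvent: each number there rests on single points at the gas-phase geometries and is set against the gas phase; energies are electronic, at B3LYP-D3(BJ)/def2-SVP, the barrier counted from the complex of the two partners; 0.5 kcal/mol or less counts as about the same. The calculation gives this step a barrier of 15.2 kcal/mol in the gas phase. The conductor-like model raises the barrier by 0.8 kcal/mol in acetonitrile and raises it by 0.4 kcal/mol in toluene: the second counts as about the same as in the gas phase. C5 is the one stereocentre of the product as drawn. SMD raises the barrier by 0.3 kcal/mol in acetonitrile and raises it by 0.2 kcal/mol in toluene: both count as about the same as in the gas phase. The cyano group stands outside the product's ring, joined to C5 through its methylene. For each solvent the two continuum models, the conductor-like one and SMD, give barriers within 0.5 kcal/mol of each other. N3 keeps its ethyl group in the product. Charges are IAO charges. The labelled atoms are N3, C4 and O9 of `[CH2:4]=[N+:3]([O-:9])CC` and C5 and C8 of `[CH2:8]=[CH:5]CC#N`: at them C4-C8 forms, O9-C5 forms, C4-N3 drops to a single bond and C8-C5 drops to a single bond. Signs aside, the labelled atoms bear 0.28 e less charge at the transition state than at the reactant end of the path. Take 100 steps computed alike whose labelled atoms bear over 0.10 e less charge, signs aside, at the transition state: acetonitrile in the conductor-like model lowers the barrier in 31 of them, leaves it about the same in 36 and raises it in 33; this step is among the 33 with the higher barrier; in SMD acetonitrile leaves this step's barrier about the same.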